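Look at the reacting atoms as drawn: `CC[c:5]1o[cH:7][cH:4][cH:6]1.C[C:3](C(=O)C(F)(F)F)=[CH2:9]>>CC[C@:5]12O[C@H:7]([CH:4]=[CH:6]1)[CH2:9][C@@:3]2(C)C(=O)C(F)(F)F`. What sits on them? In the ring on the left, C5 carries the ethyl group and is bonded to the ring oxygen. C7, on the other side of that oxygen, carries only a hydrogen. In the other molecule, C3 carries a methyl group and the trifluoroacetyl group, and C9 is a bare methylene end. Which bonds must change? Two bonds form: C5-C3 and C7-C9. C6-C4 rises to a double bond. C5-C6, C4-C7 and C3-C9 each drop to a single bond. As drawn, from left to right, this step is a Diels-Alder reaction.

Now you need the saddle point. In the calculation the reacting atoms form a ring of six atoms there, and the transition state is exo, with the trifluoroacetyl group as the reference group. The saddle point and the minima on both sides were optimised at B3LYP-D3(BJ)/def2-SVP, and every other level in this case is a single point on those geometries. So ask two things. How high is the barrier at the geometry's own level? And how far does the number differ from one level to the next?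

The level is B3LYP-D3(BJ)/def2-SVP in the gas phase, the energies are given in electronic energy and a barrier is counted from the separated molecules, unless something else is named. For this step the calculation gives a barrier of 8.2 kcal/mol at B3LYP-D3(BJ)/def2-SVP in the gas phase, in electronic energy, above the separated molecules. Alongside it stands a -5.5 kcal/mol reaction energy at B3LYP-D3(BJ)/def2-SVP in the gas phase, in electronic energy, between the separate, relaxed molecules of the two sides.

Keep the same geometries and take the next level. What do you find there? You find a barrier of 11.4 kcal/mol at ωB97X-D/def2-SVP//B3LYP-D3(BJ)/def2-SVP in the gas phase, in electronic energy, above the separated molecules, and with it a -12.0 kcal/mol reaction energy at ωB97X-D/def2-SVP//B3LYP-D3(BJ)/def2-SVP in the gas phase, in electronic energy, between the separate, relaxed molecules of the two sides. How big is the shift? Set against B3LYP-D3(BJ)/def2-SVP, ωB97X-D/def2-SVP//B3LYP-D3(BJ)/def2-SVP raises the barrier, counted from the separated molecules, by 3.2 kcal/mol; both barriers are in electronic energy in the gas phase.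

One more remains. On the same geometries the calculation yields a barrier of 15.2 kcal/mol at ωB97M-V/def2-TZVP//B3LYP-D3(BJ)/def2-SVP in the gas phase, in electronic energy, above the separated molecules. The step as a whole comes with a -9.4 kcal/mol reaction energy at ωB97M-V/def2-TZVP//B3LYP-D3(BJ)/def2-SVP in the gas phase, in electronic energy, between the separate, relaxed molecules of the two sides. And the shift for this last level? Set against B3LYP-D3(BJ)/def2-SVP, ωB97M-V/def2-TZVP//B3LYP-D3(BJ)/def2-SVP raises the barrier, counted from the separated molecules, by 7.0 kcal/mol; both barriers are in electronic energy in the gas phase.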